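`C=[CH:7][CH:3]([OH:8])[C:10](CN)=[CH2:6]>>C=[CH:7][C:10](CN)([CH3:6])[CH:3]=[O:8]` is the first reaction, and its named atoms are the place to begin. C3 is the carbinol carbon of a secondary alcohol: it holds O8, one hydrogen, the vinyl group and C10. O8 is the hydroxyl oxygen, and H8 is the hydrogen sitting on it. C7 is the inner carbon of the vinyl group, the one tied to C3, and the terminal methylene of that group carries no label. C10 is an alkene carbon right next to C3; it carries the aminomethyl group and a double bond out to C6. C6 is the methylene end of that other alkene. So I am looking at one carbinol carbon with an alkene on each side and a primary amine on a short arm off C10.

Now I follow the atoms across the arrow. C3 comes out as an aldehyde carbon: O8-H8 breaks, C3-O8 rises to a double bond, and the alcohol is gone. The hydrogen has to go somewhere, and the drawing puts it on the methylene end: C6-H8 forms and C10-C6 drops to a single bond, so C6 ends as a methyl group. The vinyl group moves as well. C3-C7 breaks and C10-C7 forms, so the vinyl group steps one carbon along, from C3 onto C10. C3 and C10 stay joined through all of it, and the aminomethyl group rides along untouched. That makes two bonds that form, two that break and two that change order. At the transition state the reacting atoms form a ring of six atoms. On the product side C10 is a quaternary carbon bearing four carbon groups: the new methyl, the vinyl, the aminomethyl arm and the aldehyde carbon. What I have at the end that I did not have at the start is an aldehyde and a quaternary centre; what I have given up is the alcohol and the methylene alkene. The vinyl group is the one alkene left, and the amine never takes part.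

`C=[C:1]([C:14](O)=[O:5])[C:9](C)=O>>C=[C:1]=[C:14](O)[O:5][C:9](C)=O` is the second reaction, and its labels sit on a different molecule. C1 is an alkene carbon with a methylene end, and it holds two carbonyl carbons as well. C14 is the carbon of the carboxylic acid, and O5 is that acid's carbonyl oxygen; the acid's hydroxyl group carries no label. C9 is the ketone carbon of the acetyl group, with its methyl group and its own carbonyl oxygen, both unlabelled. So the reactant is an alkene carrying an acid and a methyl ketone on the same carbon. Across the arrow, the acetyl group changes its address. C9-C1 breaks and C9-O5 forms, so the acetyl group leaves carbon and settles on the acid's former carbonyl oxygen. C14-C1 rises to a double bond and C14-O5 drops to a single bond. C1 now has a double bond on each side, one to its methylene carbon and one to C14, and that is an allene. C14 ends with the untouched hydroxyl group and O5 on it, and O5 bridges C14 and the acetyl carbonyl. One bond forms, one breaks and two change order. At the transition state the reacting atoms form a ring of four atoms. Every hydrogen stays put: three on the methyl group, two on the methylene end, one on the acid's hydroxyl oxygen.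

Side by side, the two drawings share a few habits. Each one breaks a carbon-carbon bond and shifts a carbon group to a new home, a vinyl group in the first reaction and an acetyl group in the second. Each one also changes a carbon-oxygen bond, but in opposite senses: the first reaction builds a carbonyl out of an alcohol, and the second reaction turns an acid carbonyl into a single bond to oxygen. They part in plenty of other ways. The first reaction moves a hydrogen as well as a vinyl group and ends at an aldehyde; the second reaction moves the acetyl group alone and ends at an allene. The first reaction's molecule has an alcohol and an amine, the second's an acid and a ketone. The new bond in the second reaction joins carbon to oxygen, and the new bonds in the first reaction join carbon to carbon and carbon to hydrogen.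

Reading off the atoms at the ends of the changing bonds, I find that one or more of the bonds that form or break in the first reaction end at a hydrogen atom, in the second reaction none does; both start from one molecule and end as one; the two are paired because their electronic barriers lie within 5.0 kcal/mol, their heavy atoms within three, they share no molecule and are not of one class.

All barriers here stand at ωB97M-V/def2-TZVP on geometries from B3LYP-D3(BJ)/def2-SVP in the gas phase; each barrier is counted from the minimum at the reactant end of the path. Temperature 298.15 K; zero-point and thermal terms from a frequency calculation at B3LYP-D3(BJ)/def2-SVP.

The barrier of the first reaction, kind by kind, in kcal/mol: 66.9 (electronic energy), 62.6 (with zero-point energy), 62.3 (enthalpy), 62.9 (free energy, harmonic, 1 atm), 62.8 (free energy, low modes after Grimme, 1 M). For the second reaction, in kcal/mol: 65.6 in electronic energy, 63.6 with zero-point energy, 63.6 as an enthalpy, 64.7 as a free energy (harmonic, 1 atm), 63.9 as a free energy (low modes after Grimme, 1 M).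

A move of the standard state from 1 atm to 1 M changes neither free-energy barrier: one species goes in and one saddle point comes out in each reaction. The low modes' treatment after Grimme moves the first reaction's barrier by -0.1 and the second's by -0.8 kcal/mol in the last step, apart from the standard state.

The first reaction's barrier is the higher by 1.3 kcal/mol in electronic energy and the lower by 1.1 kcal/mol in free energy (low modes after Grimme, 1 M): the two have changed places. Zero-point energy changes the first reaction's barrier less the second's by -2.3, the step to enthalpy by -0.3, the step to free energy by -0.5 and the last step by +0.7 kcal/mol: -2.4 kcal/mol in all, from +1.3 kcal/mol in electronic energy to -1.1 kcal/mol in free energy (low modes after Grimme, 1 M); a plus raises the first reaction's barrier against the second's. Of the four steps zero-point energy moves the gap most; among pairs of this kind (a hydrogen at the changing bonds in one reaction alone; both from one molecule to one) drawn as this one is, computed alike, in which one step leads at all, it is that step in 74 of every 100; what zero-point energy gives, the last step takes back in part. Adding zero-point energy moves the first reaction's barrier by -4.3 and the second reaction's by -2.0 kcal/mol: the first reaction's step is the lower by 2.3 kcal/mol.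

O8-H8, the bond that breaks at the alcohol, is the hydroxyl bond on C3, the carbon that carries the vinyl group. In the calculation, the first reaction has eleven modes above 2,500 cm-1 in the reactant and ten at the saddle point; the second has six and six; in both the first count equals the number of bonds to hydrogen atoms; in the first reaction one bond to hydrogen breaks, O8-H8, and one such mode is missing at the saddle point; in the second reaction none breaks and none is missing. With the stretches of the bonds to hydrogen set apart from everything else, the first reaction's zero-point step has -6.0 from the modes above 2,500 cm-1 and +1.7 kcal/mol from all other modes together, the second's -0.3 and -1.7 kcal/mol: the part of the modes above 2,500 cm-1 is the lower in the first reaction, by 5.7 kcal/mol. Back on the two drawings, the first reaction carries a hydrogen from oxygen to carbon, and the second carries an acetyl group from carbon to oxygen: the zero-point step is the lower where a hydrogen is among the atoms whose bonds form or break, as in 79 of 100 pairs of this kind; here every pair of the kind is counted, whichever step leads, and only the two zero-point steps are compared.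

The modes above 2,500 cm-1 are the stretches of the bonds to hydrogen; in the first reaction the hydrogen whose bond breaks has no such stretch at the saddle point, and that stretch's zero-point energy comes off the barrier; all other modes together take back 3.4 kcal/mol of the 5.7 kcal/mol that the modes above 2,500 cm-1 put between the two zero-point steps.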